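The reaction `[CH2:3]=[CH:5][CH:4]=[CH2:8].C/[N:6]=[CH:2]/c1cccc(F)c1>>C[N:6]1[CH2:8][CH:4]=[CH:5][CH2:3][C@H:2]1c1cccc(F)c1` has to make two bonds, C3-C2 and C8-N6. C2-N6 drops to a single bond. C3-C5 and C4-C8 each drop to a single bond, and C5-C4 rises to a double bond. C2 carries the aromatic ring with its fluorine, and N6 carries a methyl group. In the product, N6, C8, C4, C5, C3 and C2 make up a six-membered ring. The transition state is exo, and the reacting atoms form a ring of six atoms there. As drawn, from left to right, this step is a hetero-Diels-Alder reaction of a diene with a heterodienophile. How high is the saddle point between these two ends? Which kind of energy does a given number belong to, and from which zero is it counted? Where does the step end up in energy?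

Here the level is ωB97M-V/def2-TZVP//B3LYP-D3(BJ)/def2-SVP in the gas phase, energies are told in electronic energy and a barrier is measured from the separated molecules, save where something else is named. The bare electronic energy comes before any thermal term, and the step carries a barrier that comes to 23.1 kcal/mol above the separated molecules, in electronic energy at ωB97M-V/def2-TZVP//B3LYP-D3(BJ)/def2-SVP in the gas phase. The zero-point term is next, and the step now carries a barrier that comes to 25.2 kcal/mol above the separated molecules, in electronic energy with zero-point energy at ωB97M-V/def2-TZVP//B3LYP-D3(BJ)/def2-SVP in the gas phase. Enthalpy is the following kind of energy, and here the saddle point stands at a barrier that comes to 24.2 kcal/mol above the separated molecules, in enthalpy at ωB97M-V/def2-TZVP//B3LYP-D3(BJ)/def2-SVP in the gas phase. How high does the saddle point stand in free energy? The calculation has a barrier that comes to 38.1 kcal/mol above the separated molecules, in free energy (harmonic, 1 atm) at ωB97M-V/def2-TZVP//B3LYP-D3(BJ)/def2-SVP in the gas phase. The low modes can be treated apart from the harmonic model, and that treatment yields a barrier that comes to 38.6 kcal/mol above the separated molecules, in free energy (low modes after Grimme, 1 atm) at ωB97M-V/def2-TZVP//B3LYP-D3(BJ)/def2-SVP in the gas phase. The standard state of a free energy for a dissolved species is the fixed reference concentration to which that species is referred, where a gas takes a fixed pressure as its reference. On that footing the step shows a barrier that comes to 36.2 kcal/mol above the separated molecules, in free energy (harmonic, 1 M) at ωB97M-V/def2-TZVP//B3LYP-D3(BJ)/def2-SVP in the gas phase. The same standard state with the low modes treated apart yields a barrier that comes to 36.7 kcal/mol above the separated molecules, in free energy (low modes after Grimme, 1 M) at ωB97M-V/def2-TZVP//B3LYP-D3(BJ)/def2-SVP in the gas phase.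

From where is the barrier counted? Two partners offer two zeros: the separated molecules and the complex that they form. The count so far started from the separated molecules. The complex is the second starting point, and from it the step carries a barrier that comes to 24.2 kcal/mol above the complex of the two partners, in electronic energy at ωB97M-V/def2-TZVP//B3LYP-D3(BJ)/def2-SVP in the gas phase. Free energy from this zero gives a barrier that comes to 29.3 kcal/mol above the complex of the two partners, in free energy (harmonic, 1 atm) at ωB97M-V/def2-TZVP//B3LYP-D3(BJ)/def2-SVP in the gas phase. With the low modes treated apart, the same zero gives a barrier that comes to 27.9 kcal/mol above the complex of the two partners, in free energy (low modes after Grimme, 1 atm) at ωB97M-V/def2-TZVP//B3LYP-D3(BJ)/def2-SVP in the gas phase. The distance between the two zeros has a figure of its own: counted from the complex of the two partners the barrier in electronic energy at B3LYP-D3(BJ)/def2-SVP in the gas phase is 2.4 kcal/mol higher than counted from the separated molecules. Keep basis-set superposition in mind: with a double-zeta basis, partners that sit close use each other's basis functions, so the complex and the saddle point both come out a few kcal/mol too low relative to the separated molecules. Where does the step lead? The step has a -26.1 kcal/mol reaction energy between the minima at the two ends of the path, in electronic energy at B3LYP-D3(BJ)/def2-SVP in the gas phase. The step shows a -28.5 kcal/mol reaction energy between the minima at the two ends of the path, in electronic energy at ωB97M-V/def2-TZVP//B3LYP-D3(BJ)/def2-SVP in the gas phase.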